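In `C[C:5](C)=[NH+:6][C-:8](N)CN`, C5 carries two methyl groups and a double bond to N6, which bears one hydrogen and a formal positive charge. On the other side of N6 stands C8, with a formal negative charge, an amino group and an aminomethyl group. The second reactant is `[H][H]`, and the product as drawn is `C[CH:5](C)[NH:6][CH:8](N)CN`.

Which bonds must change? Ha-Hb breaks. C8-Ha forms on the carbon with the negative charge, C5-Hb forms on the carbon of the double bond, and C5-N6 drops to a single bond. Neither formal charge remains in the product.

At which level was the geometry found? The saddle point and the minima on both sides were optimised at B3LYP-D3(BJ)/def2-SVP in the gas phase, and each further level here is a single point on those geometries.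

How high does the saddle point stand at the geometry's own level? Energies are given in electronic energy at B3LYP-D3(BJ)/def2-SVP in the gas phase, unless something else is named, and a barrier is counted from the separated molecules. For this step the calculation arrives at a 7.3 kcal/mol barrier in electronic energy above the separated molecules at B3LYP-D3(BJ)/def2-SVP in the gas phase.

Now the single points, one level after another. What comes out with the basis set of the optimisation kept? This saddle point carries an 11.7 kcal/mol barrier in electronic energy above the separated molecules at B3LYP/def2-SVP//B3LYP-D3(BJ)/def2-SVP in the gas phase.

Which barrier belongs to the remaining level, with its own functional and its own basis set? Here the step has a 10.5 kcal/mol barrier in electronic energy above the separated molecules at M06-2X/def2-TZVP//B3LYP-D3(BJ)/def2-SVP in the gas phase.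

How far does each single point lie from the geometry's own level? Taking them in the same order, going from B3LYP-D3(BJ)/def2-SVP to B3LYP/def2-SVP//B3LYP-D3(BJ)/def2-SVP, in electronic energy in the gas phase, raises the barrier, counted from the separated molecules, by 4.4 kcal/mol. For the remaining level, going from B3LYP-D3(BJ)/def2-SVP to M06-2X/def2-TZVP//B3LYP-D3(BJ)/def2-SVP, in electronic energy in the gas phase, raises the barrier, counted from the separated molecules, by 3.2 kcal/mol.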